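Question: in `O=[C:2]([CH2:6]O)[CH2:5][CH2:7][OH:9]>>O=[C:2]=[CH2:5].O[CH3:6].[O:9]=[CH2:7]`, whose charge changes most on the way to the transition state: that of the hydroxyl hydrogen of the hydroxyethyl chain, or that of another reacting atom?

Answer. The reactant `O=[C:2]([CH2:6]O)[CH2:5][CH2:7][OH:9]` is a ketone with a hydroxymethyl group and a hydroxyethyl chain on the carbonyl carbon. It falls apart into `O=[C:2]=[CH2:5]`, `O[CH3:6]` and `[O:9]=[CH2:7]`. C6-H9 forms; O9-H9, C7-C5 and C2-C6 break. In the calculation, the product end of the path is one complex in which the product molecules lie side by side.

In e, and in the order reactant end of the path, transition state, product end, the named atoms bear these IAO charges, at B3LYP-D3(BJ)/def2-SVP: H9 0.34, 0.22, 0.12; O9 -0.54, -0.57, -0.40; C7 -0.01, 0.07, 0.16; C5 -0.31, -0.39, -0.51; C2 0.37, 0.46, 0.44; C6 -0.06, -0.20, -0.17. C6 is the carbon of the hydroxymethyl group, bonded to the carbonyl carbon in the drawing, and H9 is the hydroxyl hydrogen of the hydroxyethyl chain, which ends on that carbon in methanol; among the named atoms C6 and H9 have become more negative on the way to the transition state, by 0.14 e and 0.12 e, more than any other. Taken together, the named atoms bear more charge, whatever its sign, at the transition state than at either end of the path.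

Bond by bond, the Wiberg order (IAO basis, at B3LYP-D3(BJ)/def2-SVP) at the reactant end of the path, the transition state, the product end: C6-H9 0.00, 0.58, 0.95; O9-H9 0.82, 0.25, 0.01; C7-C5 0.99, 0.62, 0.00; C2-C6 0.98, 0.26, 0.00; O9-C7 1.00, 1.34, 1.91; C5-C2 1.00, 1.28, 1.79. C2-C6 joins the carbonyl carbon to the hydroxymethyl group, and C7-C5 is the bond between the two methylene groups of the hydroxyethyl chain; at the transition state C2-C6, which breaks, has gone through 73% of its change in bond order, the most among the bonds that form or break, and C7-C5, which breaks, through 37%, the least. A synchronicity of 1 would mean that the bonds that form or break (C6-H9, O9-H9, C7-C5 and C2-C6) have all gone through the same share of their change in bond order at the transition state; it is 0.87, and the bonds that only change their order are not counted in it. Reactant end of the path, transition state, product end: in that order, the sum of the Wiberg orders of the changing bonds that end at one atom: C6 (C6-H9 and C2-C6): 0.98, 0.84, 0.95, the transition state's the lowest of the three; H9 (C6-H9 and O9-H9): 0.82, 0.83, 0.96, the transition state's neither the lowest nor the highest of the three by as much as 0.10. The reacting atoms close a ring of six atoms at the transition state. For the passage of H9 from O9 to C6 within the ring, the computed path has a 95.9 kcal/mol barrier in electronic energy above the minimum at the reactant end of the path at ωB97M-V/def2-TZVP//B3LYP-D3(BJ)/def2-SVP in the gas phase.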